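Study note, for later. The ring of `CCOC(=O)[C:3]1=[CH:1][C:6](=O)[C:7](=[O:4])[O:9]1` has five atoms. C3 carries the ethyl ester group and a double bond to C1, and C1 carries one hydrogen. C6 and C7 are bonded to each other, each with a carbonyl oxygen, and O4 is the one on C7. O9 bridges C7 and C3, so C7 has a ring oxygen on one side and a carbonyl carbon on the other. The whole step as drawn: `CCOC(=O)[C:3]1=[CH:1][C:6](=O)[C:7](=[O:4])[O:9]1>>CCOC(=O)[C:3]([CH:1]=[C:6]=O)=[O:9].[C-:7]#[O+:4]`. As drawn, from left to right, this step is a loss of carbon monoxide from a furan-2,3-dione to an alpha-oxoketene.

Two bonds break, O9-C7 and C7-C6, and C7 leaves with O4 as carbon monoxide. On the remaining fragment O9-C3 rises to a double bond, C6-C1 rises to a double bond and C1-C3 drops to a single bond, while in the carbon monoxide C7-O4 rises to a triple bond.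

From the structures alone the forecaster reasoned that C7-C6 would be the weak link, a bond between two carbonyl carbons. The forecaster thought that O9-C7 should resist breaking because lone-pair donation from O9 into the C7 carbonyl would strengthen it. It expected C7-C6 to lengthen first, with O9-C7 following and the double bond at O9-C3 developing only as that second bond gave way. It concluded that the path would run in two stages through a single transition state. The forecaster reasoned that the uphill product side should draw the transition state toward the products, and it argued that the early weakening of C7-C6 should stop it from being very late. It judged the transition state to be central. The forecaster assumed that the ester group on C3 would help stabilise the developing ketone (probably a mistake, since a directly attached ester usually destabilises a ketone), and it guessed a barrier within thermal reach.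

Along the path now. Unless something else is named, an energy here is an electronic energy at B3LYP-D3(BJ)/def2-SVP in the gas phase, and a barrier is counted from the minimum at the reactant end of the path. By bond order is meant the Wiberg bond order in the IAO basis. Take O9-C7 and C7-C6: 2% into the stretch of the path in which the bonds change, the electronic energy at B3LYP-D3(BJ)/def2-SVP in the gas phase stands at 5.3 kcal/mol above the minimum at the reactant end of the path; O9-C7 is 1.49 Å long (bond order 0.86), C7-C6 is 1.62 Å long (0.83).

Where does the transition state lie? The transition state comes at 46% of the stretch of the path in which the bonds change. The blind forecast that the transition state would be central does not hold: judged by how far the bond changes have come, the transition state is late.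

How high is it? In the calculation the climb comes out as a 25.0 kcal/mol barrier in electronic energy above the minimum at the reactant end of the path at B3LYP-D3(BJ)/def2-SVP in the gas phase. Beside it the calculation sets a 25.7 kcal/mol barrier in electronic energy above the minimum at the reactant end of the path at ωB97M-V/def2-TZVP//B3LYP-D3(BJ)/def2-SVP in the gas phase. The blind forecast of 32.0 kcal/mol for the barrier in electronic energy above the minimum at the reactant end of the path at B3LYP-D3(BJ)/def2-SVP in the gas phase was 7.0 kcal/mol too high.

Do the two ring bonds on C7 change together or one after the other? O9-C7 is half changed at 25% of the stretch of the path in which the bonds change, and C7-C6 is half changed at 45% of that stretch. On the sequence, the blind forecast that C7-C6 would change before O9-C7 along the path does not hold: along the path O9-C7 changes before C7-C6. And the shape of the path: the forecast that the path would run in two stages does not hold: along the path the bonds change in one stage.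

Then O9-C7 and C7-C6 again: 98% into the stretch of the path in which the bonds change, the electronic energy at B3LYP-D3(BJ)/def2-SVP in the gas phase stands at 18.3 kcal/mol above the minimum at the reactant end of the path; O9-C7 is 2.48 Å long (bond order 0.07), C7-C6 is 2.66 Å long (0.05). The point at 98% of that stretch is not the path's end: its energy stands 3.6 kcal/mol above the minimum at the product end of the path. The calculation gives a reaction energy of 14.7 kcal/mol in electronic energy between the minima at the two ends of the path at B3LYP-D3(BJ)/def2-SVP in the gas phase.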